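What stands on the reacting atoms? The two reactants are `C[C:2](N)=[O:6]` and `C[CH2:1][NH:8][OH:3]`. C2 is a carbonyl carbon that carries a methyl group and an amino group and is double-bonded to O6. C1 is the methylene carbon of an ethyl group and is bonded to N8. N8 bears one hydrogen and the hydroxyl oxygen O3, and O3 bears H3.

Which bonds does each channel change? Both break C1-N8, and in both C2 has four single bonds in the product. In channel 1, `C[C:2](N)=[O:6].C[CH2:1][NH:8][OH:3]>>C[C:2](N)([OH:6])[CH2:1]C.[O:3]=[NH:8]`, C1-C2 forms, H3-O6 forms and O3-H3 breaks, and the products are `CCC(C)(N)O` and `N=O`. In channel 2, `C[C:2](N)=[O:6].C[CH2:1][NH:8]O>>C[C@:2](N)([O:6][CH2:1]C)[NH:8]O`, N8-C2 forms and C1-O6 forms, and the single product is `CCO[C@](C)(N)NO`. The reacting atoms form a ring of six atoms at the transition state of channel 1 and a ring of four atoms at that of channel 2.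

What would one expect from the structures alone? The forecaster reasoned that the six-membered ring would let the angles at every atom stay comfortable. It reasoned that the new double bond between nitrogen and oxygen would give the nitrogen a motive to release the ethyl carbon, and that the carbonyl oxygen would take up the hydrogen readily. The forecaster pictured the four-membered ring as a near-square arrangement that would bend the migrating carbon and the carbonyl carbon badly. It thought that the product of channel 2 would bring no new double bond in compensation. The forecaster expected that channel 1 would have the lower barrier, with a clear gap between the two.

For the energies, the level is B3LYP-D3/TZVP in the gas phase and the energies are given in electronic energy, unless something else is named; a barrier is counted from the separate reactants, each as the data set optimised it on its own. The energies are the RGD1 data set's own, at B3LYP-D3/TZVP; the set assigned each saddle point to its reaction with a trained classifier and reports no path followed from any of them at a DFT level; bond orders and charges are ours, at B3LYP-D3(BJ)/def2-SVP on the data set's geometries. On which barrier lies below the other: the blind forecast that channel 1 would have the lower barrier does not hold: the barrier in electronic energy at B3LYP-D3/TZVP in the gas phase (above the separate reactants, each as the data set optimised it on its own) on channel 1, 78.2 kcal/mol, is higher than that on channel 2, 68.2 kcal/mol. As to the size of the gap, the blind forecast of 12.0 kcal/mol for the gap by which channel 1 would lie below the other, both barriers taken in electronic energy at B3LYP-D3/TZVP in the gas phase (above the separate reactants, each as the data set optimised it on its own), came out 22.0 kcal/mol too large.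

What can be said of the outcome? Between the two channels told, the barrier in electronic energy at B3LYP-D3/TZVP in the gas phase (above the separate reactants, each as the data set optimised it on its own) of channel 2 lies 10.0 kcal/mol below that of channel 1. No winner is named among these channels: the data set holds further channels from this reactant that are not told here.

How do the two product sides stand? In the calculation, the reaction energy in electronic energy at B3LYP-D3/TZVP in the gas phase (between the molecules of the two sides, each as the data set optimised it on its own) on channel 2, 10.9 kcal/mol, is lower than that on channel 1, 36.6 kcal/mol.

What does each saddle point look like? For what comes next, the charges are IAO charges and the bond orders are of Wiberg's kind, in the IAO basis, at B3LYP-D3(BJ)/def2-SVP on the data set's geometries. The optimised structure has C1-C2 at 2.32 Å and H3-O6 at 1.01 Å and C1-N8 at 2.37 Å and O3-H3 at 1.57 Å at the transition state of channel 1. On the new carbon-carbon bond and the hydrogen's new bond: H3-O6 is further along than C1-C2 at the transition state of channel 1. Beside the breaking bond to nitrogen, at the transition state of channel 1, C1-C2 is less advanced than C1-N8. The four-membered ring shows N8-C2 at 1.52 Å and C1-O6 at 2.17 Å and C1-N8 at 2.20 Å at the transition state of channel 2. Of its two forming bonds, at the transition state of channel 2, C1-O6 is less advanced than N8-C2, and at the transition state of channel 2, C1-O6 is less advanced than C1-N8. For both, the transition state is late in both channels.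

Where does the charge sit on the ethyl carbon and the carbonyl oxygen? The computed charges are -0.36 e on C1 at the transition state of channel 1 and -0.45 e on O6. The other saddle point carries -0.09 e on C1 at the transition state of channel 2 and -0.62 e on O6.

The one breaking bond that the channels share is C1-N8. Side by side, C1-N8 at the transition state of channel 2, 2.20 Å, is shorter than that bond at the transition state of channel 1, 2.37 Å. Does that distance go along with the barrier here?

In this pair the lower barrier in electronic energy at B3LYP-D3/TZVP in the gas phase goes with the shorter C1-N8 distance at the transition state.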